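Which bonds have to be made and broken in `C[C:8](=O)[N+:3]1=[C-:4]C1>>C[C:8](=O)[C:4]1=[N:3]C1`, and between which labelled atoms? In this step a carbon-carbon bond forms and a carbon-nitrogen bond breaks; the steps of its class, steps that start from one molecule, taken from a public data set and computed anew, all share this pattern of bonds between the same elements. The class takes in which changing bonds share an atom and leaves out all else in a structure; in size the members go up to 10 non-hydrogen atoms.

C4-C8 forms and C8-N3 breaks. The reactant is a three-membered ring of N3, C4 and one methylene carbon, with N3 and C4 joined by a double bond and the methylene carbon bonded to both. N3 carries a formal positive charge and C4 a formal negative charge. C4 bears no hydrogen and no substituent: its neighbours are N3 and the methylene carbon. N3 bears the acetyl group through C8, the carbonyl carbon, which also holds a methyl group and a doubly bonded oxygen. At the saddle point, C4, C8 and N3 form a ring of three atoms. The product is a neutral three-membered ring in which C4 now bears the acetyl group through the new C4-C8 bond. N3 now bears no substituent and no formal charge, and C4 has no formal charge either.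

The two barriers told here count from the minimum at the reactant end of the path; in this class one molecule passes through the saddle point; all at B3LYP-D3(BJ)/def2-SVP in the gas phase, the geometries and harmonic frequencies too. Vibrations keep half a quantum each even at absolute zero: the zero-point energy; its change on the way to the saddle point goes into the barrier. This step's barrier goes from 27.6 kcal/mol in electronic energy to 27.0 kcal/mol with zero-point energy: by -0.6 kcal/mol. The class is counted over 135 steps: their median correction is -1.7 kcal/mol, and four in five of them fall between -2.8 kcal/mol and -1.0 kcal/mol; the step told here lies over that range. On a further step of the class take 1.7 kcal/mol off the electronic barrier and keep a margin of 1.1 kcal/mol: that held in at least four of five counted steps. 27.6 kcal/mol less 1.7 kcal/mol leaves 25.9 kcal/mol; computed: 27.0 kcal/mol; the gap, 1.1 kcal/mol, lies inside the margin; the margin is the longer of that range's two sides from the median, so a step beyond the end nearer the median can still lie inside it.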